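Study notes, drawn structures to begin with: `C[C:5]1(C)[C:2](c2cccc(F)c2)=[CH:7][CH2:9][S:6]1(=O)=O>>C[C:5](C)=[C:2](c1cccc(F)c1)[CH:7]=[CH2:9].O=[S:6]=O`. The ring is five-membered. S6 carries two oxygens and is bonded to two carbons. C5 carries two methyl groups, and C9 is a methylene with no substituent. C2 stands next to C5 and carries the fluorophenyl group. C7 carries one hydrogen and shares the ring double bond with C2.

As drawn, from left to right, this step is a cheletropic loss of sulfur dioxide from a 3-sulfolene to a diene.

Reading the two sides against each other, two bonds break, C5-S6 and C9-S6. C5-C2 rises to a double bond, C7-C9 rises to a double bond, and C2-C7 drops to a single bond. The open questions: how long are the two breaking bonds at the saddle point, how far has each come, and where does the saddle point lie between the two ends?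

The ring starts out with a C5-S6 distance of 1.89 Å at the reactant end of the path and a C9-S6 distance of 1.83 Å. The optimised saddle point has lengths of 2.28 Å for C5-S6 and 2.39 Å for C9-S6 at the transition state, along with a single imaginary frequency of 296i cm-1.

How far has each bond come? For this, the charges are IAO charges and the bond orders are of Wiberg's kind, in the IAO basis, at B3LYP-D3(BJ)/def2-SVP. The bond order of C5-S6 at the transition state, 0.35, and that of C9-S6, 0.31, are about the same. C5-S6 stands at 53% of its change in bond order at the transition state, and C9-S6 stands at 60% of its change in bond order. In the carbon chain the same structure has a bond order of 1.26 for C5-C2, a bond order of 1.41 for C7-C9 and a bond order of 1.46 for C2-C7.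

What happens to the charge on the atom that leaves with the oxygens? S6 carries 1.88 e on S6 at the reactant end of the path and then 1.48 e on S6 at the transition state.

Placing the structure on the path, the saddle point is central, and along the path the bonds change in one stage.

How high is the climb, and where does the step end? What follows is free energy (low modes after Grimme, 1 atm) at PBE0-D3(BJ)/def2-SVP on geometries from B3LYP-D3(BJ)/def2-SVP in the gas phase, with each barrier counted from the reactant at its lowest located minimum, wherever nothing else is named. The calculation gives a 26.5 kcal/mol barrier above the reactant at its lowest located minimum, in free energy (low modes after Grimme, 1 atm) at PBE0-D3(BJ)/def2-SVP//B3LYP-D3(BJ)/def2-SVP in the gas phase. For the end of the step, the two products stand at a 4.0 kcal/mol reaction energy between the separate, relaxed molecules of the two sides, in free energy (low modes after Grimme, 1 atm) at PBE0-D3(BJ)/def2-SVP//B3LYP-D3(BJ)/def2-SVP in the gas phase.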